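`O=[C:3]=[C:4](c1ccoc1)/[CH:1]=[CH:7]\[CH:2]=[CH2:9]`

C3-C9 has to be made in `O=[C:3]=[C:4](c1ccoc1)/[CH:1]=[CH:7]\[CH:2]=[CH2:9]>>O=[C:3]1[CH2:9][CH:2]=[CH:7][CH:1]=[C:4]1c1ccoc1`, but what has to be broken, and what else has to change along the chain?

The step drawn here, read from left to right, is a six-electron ring closure of a dienylketene to a cyclohexa-2,4-dienone.

Start with the new bond. C3-C9 forms, joining the central carbon of the ketene to the methylene end of the chain. No bond breaks outright; every other change on the drawing is a change of bond order. C3-C4 drops to a single bond. C1-C7 drops to a single bond, and C2-C9 does the same. C4-C1 rises to a double bond, and C7-C2 also rises to a double bond.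

Now look at each molecule. On the left stands an open-chain ketene: C3 carries the oxygen, and the carbon chain runs from C4 through C1, C7 and C2 to C9. On the right stands a six-membered ring built from those six carbons, a cyclic ketone with its carbonyl at C3. C3 lies between C4 and C9 in that ring. C9 is a ring methylene carbon with two hydrogens, and C1, C7 and C2 each carry one hydrogen. C4 bears a furan ring, attached through a ring carbon that is not next to the ring oxygen.

Electronic energies in the gas phase are used throughout; both levels are run on one set of geometries, from B3LYP-D3(BJ)/def2-SVP; a reaction energy is the difference between the reactant and the product, each at its lowest located minimum. From M06-2X/def2-TZVP to ωB97M-V/def2-TZVP this step's reaction energy goes from -29.9 kcal/mol to -31.4 kcal/mol: a shift of -1.5 kcal/mol. In this class, with 127 steps counted, the shift has a median of -2.3 kcal/mol, eight of ten from -3.1 kcal/mol to -1.8 kcal/mol; this step is among those counted and lies over that span. Given a further step of the class, take 2.3 kcal/mol off its reaction energy at M06-2X/def2-TZVP to estimate the one at ωB97M-V/def2-TZVP, with a margin of 0.8 kcal/mol (how far the span above reaches from its median); such a margin covers the move from one level to the other and says nothing of the error left at the second. Worked on this step, -29.9 kcal/mol less 2.3 kcal/mol makes -32.2 kcal/mol, against -31.4 kcal/mol at ωB97M-V/def2-TZVP, a gap of 0.8 kcal/mol, inside the margin; a step beyond the span's end nearer the median can still lie inside the margin, which is the span's longer side.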